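`C/[CH:9]=[N+:7](/C)[O-:2].C/[CH:8]=[CH:4]/[N+](=O)[O-]`

Student: How do these two molecules join into a single ring, and how high is the climb on the way?

Tutor: The bonds that have to be made are C9-C4 and O2-C8, in this reaction: `C/[CH:9]=[N+:7](/C)[O-:2].C/[CH:8]=[CH:4]/[N+](=O)[O-]>>C[C@@H:9]1[N:7](C)[O:2][C@@H:8](C)[C@@H:4]1[N+](=O)[O-]`. The drawing shows no bond that breaks. C9-N7 drops to a single bond, and C4-C8 drops to a single bond.

Now read the partners atom by atom. In `C/[CH:9]=[N+:7](/C)[O-:2]`, C9 carries a methyl group and a double bond to N7; N7 carries a second methyl group, the formal positive charge and O2, and O2 holds the formal negative charge. In `C/[CH:8]=[CH:4]/[N+](=O)[O-]`, C8 carries a methyl group, C4 carries the nitro group, and a double bond joins the two.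

The drawn product is `C[C@@H:8]1[O:2][N:7](C)[C@@H:9](C)[C@H:4]1[N+](=O)[O-]`, with a five-membered ring. Going round that ring, one meets C9, N7, O2, C8 and C4. O2 ends up joined to C8 and C9 to C4, so the two carbons of the alkene bridge the ends of the chain C9, N7, O2. The groups stay where they were: methyl groups on C9, N7 and C8, the nitro group on C4. N7 and O2 carry no formal charge in the drawn product. C9, C8 and C4 are drawn as stereocentres.

As drawn, from left to right, this step is a 1,3-dipolar cycloaddition of a nitrone to an alkene. This path passes through the exo transition state.

Let us walk along it. Unless the sentence names something else, read every energy as electronic energy at B3LYP-D3(BJ)/def2-SVP in the gas phase and every barrier as measured from the complex of the two partners. The bond orders are of Wiberg's kind, in the IAO basis. Look at C9 and C4, and at O2 and C8: the point at 3% of the stretch of the path in which the bonds change has an electronic energy at B3LYP-D3(BJ)/def2-SVP in the gas phase of 4.4 kcal/mol above the complex of the two partners, with 2.94 Å for C9-C4 (bond order 0.04), 2.42 Å for O2-C8 (0.10). The path runs in one stage.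

Where does the transition state lie? The transition state comes at 54% of the stretch of the path in which the bonds change.

How high is it? The climb comes out as a 15.2 kcal/mol barrier at B3LYP-D3(BJ)/def2-SVP in the gas phase, in electronic energy, above the complex of the two partners, and beside it stands a 17.3 kcal/mol barrier at ωB97M-V/def2-TZVP//B3LYP-D3(BJ)/def2-SVP in the gas phase, in electronic energy, above the complex of the two partners.

How far have the forming bonds come at the transition state? At the transition state the two forming bonds stand, on average, at 42% of their change in bond order; under 40% counts as early and over 60% as late, so it is central; the per cent of the stretch measures something else, the place on the way.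

Look again at C9 and C4, and at O2 and C8: the point at 54% of the stretch of the path in which the bonds change has an electronic energy at B3LYP-D3(BJ)/def2-SVP in the gas phase of 15.2 kcal/mol above the complex of the two partners, with 2.32 Å for C9-C4 (bond order 0.31), 1.90 Å for O2-C8 (0.48).

At 54% of that stretch the path is not yet at its end: the energy there lies 31.2 kcal/mol above the minimum at the product end of the path. The calculation gives a reaction energy of -16.0 kcal/mol at B3LYP-D3(BJ)/def2-SVP in the gas phase, in electronic energy, between the minima at the two ends of the path.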